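Which groups sit on or next to the reacting atoms in `COC(=O)[C:1](C#N)=[N+:3]=[N-:8].O=C[CH:2]=[CH2:5]>>COC(=O)[C@:1]1(C#N)[N:3]=[N:8][C@H:2](C=O)[CH2:5]1`? The diazo carbon C1 carries a methyl ester group and a cyano group, holds no hydrogen, and is joined by a double bond to N3, the central nitrogen of the diazo unit, which bears a formal positive charge. N3 is bonded to the terminal nitrogen N8, which bears a formal negative charge. The other molecule is a three-carbon aldehyde: C2 bears the formyl group and one hydrogen, and C5 is the methylene end of the carbon-carbon double bond C5-C2.

As drawn, from left to right, this step is a 1,3-dipolar cycloaddition of a diazo compound to an alkene.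

Which bonds are new? Two bonds form: C1-C5 joins the diazo carbon to the methylene end, and N8-C2 joins the terminal nitrogen to the carbon that bears the formyl group.

What becomes of the bonds already there? C1-N3 drops to a single bond, and C5-C2 drops to a single bond. N3-N8 is drawn as a double bond on both sides of the arrow, and the drawn product carries no formal charge on N3 or N8. No bond within the ester, cyano or formyl groups changes.

What shape do the reacting atoms take at the saddle point? C1, N3, N8, C2 and C5 form a ring of five atoms in the transition state.

What does the product hold that is new? A five-membered ring closes through C1, N3, N8, C2 and C5, with the nitrogen-nitrogen double bond inside it. C1 now bears the ester group, the cyano group, N3 and C5; C2 bears the formyl group, one hydrogen, N8 and C5. Both carbons are drawn as stereocentres with a defined configuration.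

On geometries from B3LYP-D3(BJ)/def2-SVP throughout: electronic energies in the gas phase, with barriers from the separated molecules. At B3LYP-D3(BJ)/def2-SVP this step's barrier is 11.2 kcal/mol, at B3LYP-D3(BJ)/def2-TZVP 16.2 kcal/mol: a move by +5.0 kcal/mol. For that change the class's median is +2.9 kcal/mol over 633 steps computed alike; eight of ten lie between +2.1 kcal/mol and +4.3 kcal/mol; this step lies over the upper end of that span. The barrier at B3LYP-D3(BJ)/def2-SVP with the class's median added came within 1.4 kcal/mol of the barrier at B3LYP-D3(BJ)/def2-TZVP in eight of ten or more of these steps: allow for as much on a next step of the class. Held against this step: the sum, 14.1 kcal/mol, lies 2.1 kcal/mol from the barrier at B3LYP-D3(BJ)/def2-TZVP, 16.2 kcal/mol: outside the allowance.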